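Start at the reactant end of the path, with every bond as drawn on the left of this reaction: `C/[N+:9]([CH2-:5])=[CH:3]/[C:1](C)=O.C/[CH:2]=[CH:8]\CC#N>>C[N:9]1[CH2:5][C@H:8](CC#N)[C@H:2](C)[C@H:3]1[C:1](C)=O`. As drawn, from left to right, this step is a 1,3-dipolar cycloaddition of an azomethine ylide to an alkene. For all that comes below, by bond order is meant the Wiberg bond order in the IAO basis.

Take the two molecules in turn. The ylide `[CH2-:5]/[N+:9](C)=[CH:3]\[C:1](C)=O` is a chain of three atoms: C5, N9 and C3. C5 is a methylene end with a formal negative charge. N9 carries a methyl group and the formal positive charge, and it is double-bonded to C3. C3 has one hydrogen and the carbonyl carbon C1, which bears a methyl group and the oxygen. The alkene `C/[CH:2]=[CH:8]\CC#N` brings C2 and C8, joined by the double bond. C2 carries a methyl group, and C8 carries a methylene group with the cyano group on it.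

The labels pair the atoms up: C3 with C2, C5 with C8. Two new bonds form, C3-C2 and C5-C8, and C2-C8 and C3-N9 each drop to a single bond. The product `C[C:1](=O)[C@@H:3]1[C@@H:2](C)[C@@H:8](CC#N)[CH2:5][N:9]1C` is a five-membered ring with one nitrogen, and that nitrogen keeps its methyl group. The path at hand is endo, with methyl as the reference group on the alkene, and s-cis at the carbonyl group on C3.

Now to the path itself. In the calculation, the path runs in one stage. What follows is electronic energy at B3LYP-D3(BJ)/def2-SVP in the gas phase, with each barrier counted from the complex of the two partners, wherever nothing else is named.

The atoms to watch are C3 with C2 and C5 with C8. For these two pairs, 2% into the stretch of the path in which the bonds change, the electronic energy at B3LYP-D3(BJ)/def2-SVP in the gas phase stands at 4.5 kcal/mol above the complex of the two partners; C3-C2 is 2.83 Å long (bond order 0.05), C5-C8 is 2.78 Å long (0.06).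

Where does the transition state lie? The transition state lies at 41% of the stretch of the path in which the bonds change.

How high is that point? The calculation puts the climb at a barrier of 11.7 kcal/mol at B3LYP-D3(BJ)/def2-SVP in the gas phase, in electronic energy, above the complex of the two partners. Beside it stands a barrier of 14.4 kcal/mol at ωB97M-V/def2-TZVP//B3LYP-D3(BJ)/def2-SVP in the gas phase, in electronic energy, above the complex of the two partners.

How far have the two forming bonds come at the transition state? The two forming bonds have made 33% of their change in bond order at the transition state, on average: by that measure (under 40% early, over 60% late) it is early; where it lies on the way, in per cent of the stretch, is another measure.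

Look once more at C3-C2 and C5-C8: 98% into the stretch of the path in which the bonds change, the electronic energy at B3LYP-D3(BJ)/def2-SVP in the gas phase stands at 27.3 kcal/mol below the complex of the two partners; C3-C2 is 1.68 Å long (bond order 0.89), C5-C8 is 1.58 Å long (0.96). The point at 98% of that stretch is not the path's end: its energy stands 10.7 kcal/mol above the minimum at the product end of the path. Over the path as a whole the calculation gives a reaction energy of -38.0 kcal/mol at B3LYP-D3(BJ)/def2-SVP in the gas phase, in electronic energy, between the minima at the two ends of the path.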